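In the reaction `CS[CH:8]=[C:3]=O.CC(C)[CH:9]=[O:7]>>CS[C@@H:8]1[C:3](=O)[O:7][C@H:9]1C(C)C`, a methylthio group sits on C8 of the ketene and an isopropyl group sits on C9 of the aldehyde. The step drawn here, read from left to right, is a [2+2] cycloaddition of a ketene with a carbonyl compound to a beta-lactone. In the ketene `CS[CH:8]=[C:3]=O`, C8 is doubly bonded to C3, and C3 is doubly bonded to an oxygen atom; besides the sulfur of the methylthio group, C8 carries one hydrogen. The aldehyde `CC(C)[CH:9]=[O:7]` has a double bond between C9 and O7, and C9 carries one hydrogen beside the isopropyl group. Two bonds form: C8-C9 joins the ketene carbon that bears sulfur to the carbonyl carbon of the aldehyde, and C3-O7 joins the central carbon of the ketene to the aldehyde oxygen. C8-C3 drops to a single bond, and C9-O7 drops to a single bond. The product `CS[C@@H:8]1[C:3](=O)[O:7][C@H:9]1C(C)C` contains a four-membered ring made up of one oxygen and three carbons. C8 and C9 are stereocentres of the product, each drawn with a defined configuration. The geometries come from B3LYP-D3(BJ)/def2-SVP and stay the same at both levels; by reaction energy is meant the difference between the separate, relaxed molecules of the two sides; electronic energies in the gas phase are used throughout. At B3LYP/def2-SVP this step's reaction energy is -25.7 kcal/mol; at B3LYP-D3(BJ)/def2-SVP it is -32.2 kcal/mol: the reaction energy shifts by -6.5 kcal/mol. In this class, with 383 steps counted, the median shift is -5.6 kcal/mol, with eight of ten between -7.2 kcal/mol and -4.3 kcal/mol; among those counted, this step lies inside that span. For a further step of this class, the class's rule gives that step's reaction energy at B3LYP-D3(BJ)/def2-SVP as the one at B3LYP/def2-SVP less 5.6 kcal/mol, with a margin of 1.6 kcal/mol (how far that span reaches from its median); the margin tells how well the one level can stand in for the other in this class, not how accurate either is. On this step: -25.7 kcal/mol less 5.6 kcal/mol gives -31.3 kcal/mol, against -32.2 kcal/mol at B3LYP-D3(BJ)/def2-SVP; the difference, 0.9 kcal/mol, is inside the margin.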